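Seeing `O/C=C(/O)C(O)O` set beside `O=CC(O)=C(O)O` and `[H][H]`, the forecaster thought at once of a cyclic loss of dihydrogen across the enol unit. In the labelled form `O/[C:4](=[CH:5]/[OH:6])[CH:8](O)O`, the hydrogen H6 sits on the enol oxygen O6 and the hydrogen H8 sits on the saturated carbon C8, which also carries two hydroxyl groups. C4, between C8 and C5, carries a hydroxyl group of its own. As drawn, O6-H6 breaks, C8-H8 breaks, and H6-H8 forms. C8-C4 rises to a double bond, C4-C5 drops to a single bond, and C5-O6 rises to a double bond. The reacting atoms H6, O6, C5, C4, C8 and H8 form a ring of six atoms at the transition state.

The forecaster reasoned that such a step trades two bonds to hydrogen for the bond of dihydrogen plus only the gain of the conjugated system, so that its barrier should stand above the reaction energy. It reasoned that the hydroxyl groups on C8 and C4 would support the developing double bond, and that this should bring the barrier down somewhat against an unsubstituted case. The forecaster argued further that two hydrogens on distant atoms could join only with both old bonds well stretched and the new bond largely made. A product-like saddle point was therefore expected, with a stretched bond from C8 to H8 and with H6 and H8 already close to their separation in free dihydrogen.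

The geometry of the saddle point comes before any energy. For the carbon-hydrogen bond that is given up, the optimised structures show a C8-H8 distance of 1.10 Å at the reactant end of the path and a C8-H8 distance of 1.69 Å at the transition state. On this length, the forecast of 1.50 Å for C8-H8 came out 0.19 Å too short. For the bond between the two departing hydrogens, the calculation finds an H6-H8 distance of 0.97 Å, to be set beside an H6-H8 distance of 0.76 Å at the product end of the path. The blind forecast of 0.95 Å for H6-H8 at the transition state came out 0.02 Å too short, which counts as a hit. The third bond of the set, at the enol oxygen, has an O6-H6 distance of 0.98 Å at the reactant end of the path and an O6-H6 distance of 1.29 Å at the transition state.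

Lengths alone leave open how far each bond has changed, and bond orders address that question; here bond orders are Wiberg bond orders in the IAO basis and charges are IAO charges, at B3LYP-D3(BJ)/def2-SVP. In these terms C8-H8 has covered 66% of the way to its product bond order at the transition state, while H6-H8 has covered 48% of the way to its product bond order and O6-H6 has covered 49% of the way to its product bond order. Across the set, on average the three forming and breaking bonds stand at 55% of their change in bond order. The computed path adds that the path has a single stage, with a synchronicity of 0.89 at the transition state. Regarding where the saddle point lies between the two ends, the blind forecast that the transition state would be late does not hold: the transition state is central.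

The charges on the two hydrogens can be followed in the same scheme. H8 carries 0.14 e on H8 at the reactant end of the path and -0.15 e on H8 at the transition state. H6 carries 0.35 e on H6 at the reactant end of the path and 0.19 e on H6 at the transition state.

There remain the energies, for which a convention has to be fixed: the level is ωB97M-V/def2-TZVP//B3LYP-D3(BJ)/def2-SVP in the gas phase and the energies are given in electronic energy, unless something else is named; a barrier is counted from the minimum at the reactant end of the path. Between the two minima the computed result is a reaction energy of 19.4 kcal/mol in electronic energy between the minima at the two ends of the path at ωB97M-V/def2-TZVP//B3LYP-D3(BJ)/def2-SVP in the gas phase. Two other functionals were applied to the same geometries, and they give a barrier in electronic energy above the minimum at the reactant end of the path at B3LYP-D3(BJ)/def2-SVP in the gas phase that comes to 50.8 kcal/mol and a barrier in electronic energy above the minimum at the reactant end of the path at M06-2X/def2-TZVP//B3LYP-D3(BJ)/def2-SVP in the gas phase that comes to 60.1 kcal/mol. The reference treatment yields a barrier in electronic energy above the minimum at the reactant end of the path at ωB97M-V/def2-TZVP//B3LYP-D3(BJ)/def2-SVP in the gas phase that comes to 57.9 kcal/mol. Against this value, the blind forecast of 44.0 kcal/mol for the barrier in electronic energy above the minimum at the reactant end of the path at ωB97M-V/def2-TZVP//B3LYP-D3(BJ)/def2-SVP in the gas phase came out 13.9 kcal/mol too low.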